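`C(N)[C@H](C(O)=O)C(C)(CNC(=O)c1ccc(-[c:3]2[n:4][n:9][c:1](C)[n:11][n:2]2)cc1)C.C1C[C@@H]2[CH:8]=[CH:6][C@H]1C2`

C3-C8 and C1-C6 are the bonds to be made in `C(N)[C@H](C(O)=O)C(C)(CNC(=O)c1ccc(-[c:3]2[n:4][n:9][c:1](C)[n:11][n:2]2)cc1)C.C1C[C@@H]2[CH:8]=[CH:6][C@H]1C2>>c1c(ccc(C(=O)NCC([C@@H](C(=O)O)CN)(C)C)c1)[C@@:3]12[N:2]=[N:11][C@:1](C)([C@H:6]3[C@@H]4CC[C@@H](C4)[C@H:8]32)[N:9]=[N:4]1`. The drawing shows a cycloaddition of an alkene to a tetrazine, as far as the bicycle that still holds nitrogen. In the norbornene, the alkene bond C8-C6 drops to a single bond. The ring of the substrate holds C3, N2, N11, C1, N9 and N4: N2-C3, C3-N4, C1-N11 and C1-N9 each drop to a single bond, while N11-N2 and N4-N9 each rise to a double bond. None of these bonds breaks outright.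

Now the groups on the reacting atoms. C3 carries the benzene ring with the amide side chain, C1 carries a methyl group, and C8 and C6 carry one hydrogen each. The two ends of the substrate differ, then. Does that difference show in the two new bonds? Does the ring change evenly around C3 and C1? Which partner hands over electrons? Coordinates and energies rest on a neural network potential named OrbMol v2. The potential imitates ωB97M-V/def2-TZVPD. Energies and geometries both carry a correction from a small network trained on like steps at the potential's target DFT level.

For what comes next, GFN2-xTB gave the Wiberg bond orders and the charges. C3-C8 in the transition state, 2.19 Å, is longer than C1-C6, 2.15 Å. Those new bonds show a C3-C8 bond order of 0.27 in the transition state and a C1-C6 bond order of 0.30. The alkene carbons show a C8-C6 bond order of 1.52. Around C3, the ring has an N2-C3 bond order of 1.21 and a C3-N4 bond order of 1.25. Around C1, it has a C1-N11 bond order of 1.21 and a C1-N9 bond order of 1.25. The nitrogen pairs have an N11-N2 bond order of 1.56 and an N4-N9 bond order of 1.51. As for the electrons, the norbornene has given up electron density at the transition state, and the substrate has taken up electron density at the transition state.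

How high is the climb, and where does the step finish? Gas-phase electronic energy is meant, measured from the two partners' complex. The calculation gives this step a 17.4 kcal/mol barrier. For the step as a whole, the bicycle that holds nitrogen comes with an energy change of -19.7 kcal/mol from the first minimum to the last. Just one starting conformer and arrangement of the partners was followed.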